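What could the forecaster see, and what could it not? It could see the drawn structures and which bonds change, and it could see no number from the calculation. The reaction as drawn is `O=c1c2c(nc(-c3[c:5](c([N+]([O-])=O)ccc3)[O-:8])[nH]1)c(nn2C)CCC.C(=C)[CH2:6][Br:2]>>c1ccc([c:5](c1[N+]([O-])=O)[O:8][CH2:6]C=C)-c1nc2c(nn(c2c([nH]1)=O)C)CCC.[Br-:2]`. In the substrate O8 carries the negative charge and is bonded to C5, a ring carbon next to the carbon bearing the nitro group. In the allyl bromide C6 is the methylene carbon bonded to Br2. O8-C6 forms and C6-Br2 breaks. As drawn, the step is a displacement of halide from an alkyl halide by an aryloxide.

What would the structures alone suggest? The forecaster reasoned that O8 was a weak nucleophile because its charge was spread into the ring and onto the nitro group. It reasoned that the hydrogen on the neighbouring ring nitrogen would have to give up part of its contact with O8. The forecaster thought the vinyl group would help by stabilising C6 at the transition state. The forecaster expected the saddle point to lie above the separate molecules in electronic energy. The forecaster argued that joining two molecules into one should add a further cost in free energy. It concluded with one figure for the barrier.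

For the geometry the forecaster reasoned that bromide was a good leaving group and that the step should release energy. That should favour a fairly early transition state. The forecaster argued that the weakly basic oxygen would push it somewhat later and that O8 would have to come in fairly close. It expected a stretched C6-Br2 and a fairly short O8-C6 and put a figure on each.

Three things have to be known: the height of the barrier and the length of each changing bond at the saddle point. How large is the barrier? Any answer needs a convention: gas-phase free energy (298 K, 1 atm, low modes after Grimme) is meant, counted from the separated molecules, unless said otherwise. The origin of both energies and geometries is OrbMol v2, which is a neural network potential. For this step the computation returns a barrier of 27.4 kcal/mol. The blind guess of 14.0 kcal/mol for the barrier turned out 13.4 kcal/mol too low. The barrier comes from a single initial conformer.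

The bonds need a measure of their own: bond orders (Wiberg) and charges stem from GFN2-xTB. The computed saddle point shows a bond order of 0.43 for O8-C6 at the saddle and a bond order of 0.33 for C6-Br2. The ring bond to the same oxygen shows a bond order of 1.27 for C5-O8.

What about the distances themselves? For the bond that breaks, the optimised structures show C6-Br2 of length 1.97 Å at the reactant end and C6-Br2 at 2.68 Å at the saddle. The guess of 2.36 Å for C6-Br2 turned out 0.32 Å too short. The bond that forms remains to be asked about, and here the calculation returns O8-C6 at 1.46 Å at the product end of the path and O8-C6 at 1.87 Å in the transition structure. The forecast of 2.02 Å for O8-C6 ended up 0.15 Å too long. The potential imitates ωB97M-V in def2-TZVPD.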